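`c1ccc([N-:1][N+:9]#[CH:2])cc1.c1coc([C:5]#[N:6])n1>>c1ccc(-[n:1]2[n:9][cH:2][n:6][c:5]2-c2ncco2)cc1`

`Cl[C:2]#[N+:9][N-:1]c1ccccc1.c1coc([C:5]#[N:6])n1>>Cl[c:2]1[n:9][n:1](-c2ccccc2)[c:5](-c2ncco2)[n:6]1`

The pair shown is made of two reactions of a single class: each time, from left to right as drawn, a 1,3-dipolar cycloaddition of a nitrile imine to a cyano group.

One atom separates the two drawings: the hydrogen member carries a hydrogen on C2, and the chloro member carries a chlorine there. On the left-hand side of each reaction stand two molecules. One is the nitrile imine, a three-atom chain C2, N9, N1 with a phenyl ring on N1; C2 and N9 are joined by a triple bond, N9 bears the positive formal charge and N1 the negative one. The other is the partner shared by both members, an oxazole ring that bears a cyano group, with C5 as the cyano carbon, attached to the ring, and N6 as the cyano nitrogen. On the right-hand side stands one molecule in each reaction: a new five-membered ring of N1, N9, C2, N6 and C5, with the phenyl ring on N1 and the oxazole ring on C5. In both members two bonds form, C2-N6 and N1-C5, and no bond between the labelled atoms is gone. C2-N9 and N6-C5, triple on the left-hand side, are ring bonds on the right-hand side, and the formal charges are gone. The changed group sits on C2 on both sides: on the left-hand side at the end of the chain, on the right-hand side on the ring carbon between N9 and N6. C2 is itself one of the atoms whose bonds change, with the new bond to N6.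

Structures are not part of the comparison: reactants and products are those optimised at B3LYP-D3(BJ)/def2-SVP for both levels; only the level changes; the reaction energies stay electronic and in the gas phase; two reaction energies within 1.0 kcal/mol of each other are too close to call; otherwise the more negative one is named as the lower; a reaction energy is, for both members, the difference between the separate, relaxed molecules of the two sides, left-hand side subtracted from right-hand side.

Taken at B3LYP/def2-SVP, the reaction energy is -75.9 kcal/mol in the hydrogen member's case and -79.6 kcal/mol in the chloro member's; the chloro member's reaction energy is the lower of the two, by 3.7 kcal/mol.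

At B3LYP-D3(BJ)/def2-SVP the hydrogen member shows a reaction energy of -82.4 kcal/mol, the chloro member one of -86.5 kcal/mol; the chloro member's reaction energy is the lower of the two, by 4.1 kcal/mol.

Subtracting the hydrogen member's reaction energy from the chloro member's gives the energy of a formal exchange: the chloro member's reaction forwards, the hydrogen member's backwards.

The step from B3LYP/def2-SVP to B3LYP-D3(BJ)/def2-SVP changes the reaction energy of the hydrogen member by -6.5 kcal/mol and that of the chloro member by -6.9 kcal/mol; the difference between the two changes by 0.4 kcal/mol, from -3.7 kcal/mol to -4.1 kcal/mol.

From 34 reactions of this class 30 pairs were formed and counted: one reaction energy shifts by 5.9 kcal/mol and a pair's difference by 0.4 kcal/mol (median sizes); in eight pairs out of ten the difference changes by 0.6 kcal/mol at most; a lower member can be named at B3LYP/def2-SVP in 21 pairs: at B3LYP-D3(BJ)/def2-SVP the same member is lower in 20, the other in none, and the call is too close in 1; the pairs counted for the class include this pair.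

On a further pair from this class, the difference at B3LYP-D3(BJ)/def2-SVP can be put equal to the one at B3LYP/def2-SVP, a rule that is off by 0.6 kcal/mol or less eight times out of ten; the ranking is kept in 20 of 21 ranked pairs; a difference changes by 0.4 kcal/mol in the median, a reaction energy on its own shifts by 5.9 kcal/mol: at least twice as much; the counts compare one setting with the other and give no verdict on either level.

The rule, applied to this pair, misses by 0.4 kcal/mol, within the 0.6 kcal/mol allowed; and the chloro member keeps the lower reaction energy from B3LYP/def2-SVP to B3LYP-D3(BJ)/def2-SVP.

How often such an estimate holds was counted on some computed cases of the class; for further cases it may hold less often.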